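`CN(O)[C:8](=O)[C:2](=[O:5])[NH:9]C`

Which bonds change when this molecule gives off carbon monoxide, and what can I say about its barrier?

Start with the drawing and with what sits on the reacting atoms. Two carbonyl carbons, C8 and C2, stand side by side in the chain, joined by a single bond. C2 carries O5 as its carbonyl oxygen and, as its third neighbour, N9, a nitrogen that bears one methyl group and one hydrogen. C8 carries its own carbonyl oxygen and a second nitrogen, which bears a methyl group and a hydroxyl group. The step as drawn runs `CN(O)[C:8](=O)[C:2](=[O:5])[NH:9]C>>[O+:5]#[C-:2].CN(O)[C:8](=O)[NH:9]C`. By its class are meant the steps of two public data sets, computed anew, that share its pattern of bonds formed, broken and changed in order between the same elements.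

Now take the atoms one at a time. C2 leaves the chain: C8-C2 breaks and N9-C2 breaks, so two bonds are lost and O5 is the one neighbour that C2 keeps. C2-O5 is drawn double in the reactant and triple in `[C-:2]#[O+:5]`, where O5 has a formal positive charge and C2 a formal negative charge. N9 stays in the larger fragment, and N9-C8 forms, the one new bond of the step. At the saddle point, C8, C2 and N9 form a three-membered ring, and C2-O5 lies outside it. What is new in `C[NH:9][C:8](=O)N(C)O` is the link between C8 and N9: C8 now bears two nitrogens and its carbonyl oxygen, and N9 bears C8, its methyl group and its hydrogen.

Both barriers are electronic energies in the gas phase, counted from the minimum at the reactant end of the path, on geometries from B3LYP-D3(BJ)/def2-SVP. This step's barrier is 80.2 kcal/mol at M06-2X/def2-TZVP and 79.5 kcal/mol at ωB97M-V/def2-TZVP: it moves by -0.7 kcal/mol. That move has a median of +0.1 kcal/mol in its class (58 steps computed alike) and runs from -0.9 kcal/mol to +0.8 kcal/mol in eight of ten: this step lies inside that span. A small median move, +0.1 kcal/mol: what counts on a next step of this class computed alike is the allowance, 1.0 kcal/mol around the barrier at M06-2X/def2-TZVP with the median added: it held in eight of ten or more of these steps. For this step the sum is 80.3 kcal/mol and the barrier at ωB97M-V/def2-TZVP 79.5 kcal/mol: 0.8 kcal/mol apart, within the allowance; with nothing added the two barriers lie 0.7 kcal/mol apart; this step is one of the 58 steps counted.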